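The bonds to be made and broken in this step are named by the labels of the reaction as drawn: `C=CC[N+:4](=[CH2:8])[O-:2].[CH2:5]=[CH2:6]>>C=CC[N:4]1[CH2:8][CH2:5][CH2:6][O:2]1`. The step drawn here, read from left to right, is a 1,3-dipolar cycloaddition of a nitrone to an alkene. Two bonds form, C8-C5 and O2-C6, and no bond breaks outright. C8-N4 drops to a single bond, and C5-C6 drops to a single bond. The nitrone `C=CC[N+:4](=[CH2:8])[O-:2]` supplies three of the reacting atoms: C8, N4 and O2. Its N4 carries the formal positive charge and is bonded to three neighbours: O2, the methylene carbon C8 through the double bond, and the methylene end of an allyl group. Its O2 carries the formal negative charge, is bonded to N4 alone and bears no hydrogen. C8 bears two hydrogens and no other substituent. The allyl group holds a carbon-carbon double bond of its own, which is unlabelled and is drawn unchanged on both sides of the arrow. The alkene `[CH2:5]=[CH2:6]` is ethene and supplies the remaining two reacting atoms, C5 and C6, each a methylene carbon with two hydrogens and no substituent. At the transition state the reacting atoms C8, C5, C6, O2 and N4 stand in a ring of five atoms. In the product `C=CC[N:4]1[CH2:8][CH2:5][CH2:6][O:2]1` the new feature is a saturated ring of five atoms, closed by the new bonds C8-C5 and O2-C6; N4 and O2 carry no formal charge, and N4 bears the allyl group. Electronic energies in the gas phase, barriers from the separated molecules; both levels on geometries from B3LYP-D3(BJ)/def2-SVP. From B3LYP-D3(BJ)/def2-SVP to B3LYP-D3(BJ)/def2-TZVP this step's barrier goes from 6.7 kcal/mol to 10.7 kcal/mol: by +4.0 kcal/mol. The class's own record, 299 steps computed alike: a median move of +5.5 kcal/mol, eight of ten from +4.3 kcal/mol to +6.6 kcal/mol: this step lies under the lower end of that span. In eight of ten or more of these steps the class's median, added to the barrier at B3LYP-D3(BJ)/def2-SVP, gave the barrier at B3LYP-D3(BJ)/def2-TZVP to within 1.2 kcal/mol: on a next step of the class computed alike allow for that much. For this step the sum did not come within the allowance: 12.2 kcal/mol, 1.5 kcal/mol from its barrier at B3LYP-D3(BJ)/def2-TZVP.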